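How far along is each of the two new bonds at the transition state of this step, and what does reaching that point cost? The step as drawn is `CS(=O)(=O)[N:1]=[N+:4]=[N-:3].FC(F)(F)[C:8]#[CH:9]>>CS(=O)(=O)[n:1]1[n:4][n:3][cH:9][c:8]1C(F)(F)F`. As drawn, from left to right, this step is a 1,3-dipolar cycloaddition of an azide to an alkyne. Partner A is `CS(=O)(=O)[N:1]=[N+:4]=[N-:3]`, which bears N1, N3 and N4, and partner B is `[CH:9]#[C:8]C(F)(F)F`, which bears C8 and C9.

Reading the drawing, N1 and N3 are the two end nitrogens of the azide chain, with N4 between them, and C8 and C9 are the two ends of the triple bond. Two bonds form: N1-C8 and N3-C9. They close a five-membered ring through N1, N4, N3, C9 and C8. N1 carries the methylsulfonyl group. C8 carries the trifluoromethyl group and C9 a hydrogen, so the two substituents come to stand on neighbouring ring atoms, N1 and C8. The drawn triple bond C8-C9 and the drawn double bond N4-N3 both become part of the ring.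

Several questions stay open at this stage. Do the two new bonds advance equally, or does one run ahead? Where between the reactants and the product does the transition state lie? How high is the barrier, and how is it built up from the two partners?

Start with the geometry. The optimised structure has lengths of 2.16 Å for N1-C8 and 2.13 Å for N3-C9 at the transition state, and it carries a single imaginary frequency of 402i cm-1. For comparison, the calculation has N1-C8 measuring 1.37 Å at the product end of the path and N3-C9 measuring 1.36 Å.

Now the bonding. The bond orders are of Wiberg's kind, in the IAO basis and the charges are IAO charges, at B3LYP-D3(BJ)/def2-SVP. The forming bonds stand at a bond order of 0.27 for N1-C8 at the transition state and a bond order of 0.33 for N3-C9. The multiple bonds of the two partners show a bond order of 2.52 for C8-C9 and a bond order of 2.13 for N4-N3. N1-C8 has covered 22% of the way to its product bond order, and N3-C9 has covered 24% of the way to its product bond order. On average the two forming bonds stand at 23% of their change in bond order. N3-C9 and N1-C8 are about equally far along at the transition state, with a synchronicity of 0.95 at the transition state. The transition state is early, and the path runs in one stage.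

Now the energy. Unless something else is named, an energy here is an electronic energy at ωB97X-D/def2-SVP on geometries from B3LYP-D3(BJ)/def2-SVP in the gas phase and a barrier is counted from the separated molecules. Reaching the transition state takes a 17.1 kcal/mol barrier above the separated molecules, in electronic energy at ωB97X-D/def2-SVP//B3LYP-D3(BJ)/def2-SVP in the gas phase.

Which frontier orbitals of the two partners lie nearer each other? The gap from the HOMO of partner B to the LUMO of partner A at B3LYP-D3(BJ)/def2-SVP, 6.8 eV, is smaller than the gap from the HOMO of partner A to the LUMO of partner B at B3LYP-D3(BJ)/def2-SVP, 7.9 eV. What does it cost to bend each partner into shape, and how does the interaction between them offset that cost? The 20.7 kcal/mol of electronic energy to distort partner A, the 8.1 kcal/mol of electronic energy to distort partner B and the electronic interaction energy of -16.3 kcal/mol between them add up to the barrier of 12.5 kcal/mol in electronic energy above the separated molecules at B3LYP-D3(BJ)/def2-SVP in the gas phase.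

Where does the step end? The calculation places it at a -73.5 kcal/mol reaction energy between the separate, relaxed molecules of the two sides, in electronic energy at ωB97X-D/def2-SVP//B3LYP-D3(BJ)/def2-SVP in the gas phase. With the geometries unchanged, a better level, ωB97M-V/def2-TZVP, gives this step a barrier of 19.8 kcal/mol and a reaction energy of -64.8 kcal/mol.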